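What does it do to the barrier of this step when the aryl group on sulfur is changed from 3-nitrophenyl to 4-cyanophenyl?

Good question, and we can begin with the drawing. Here is the reaction of the 3-nitrophenyl member: `C[C:6](C)([S@@+:3](c1cccc([N+](=O)[O-])c1)[CH2-:1])[CH3:8]>>O=[N+]([O-])c1cccc([S:3][CH3:1])c1.C[C:6](C)=[CH2:8]`. Now the partner of the 4-cyanophenyl member: `[CH2-:1][S@+:3](c1ccc(C#N)cc1)[C:6](C)(C)[CH3:8]`. Read the first drawing atom by atom. S3 carries three groups: the aryl ring, the methylene end C1 with its negative formal charge, and a tert-butyl group attached through C6. C8 is one of the methyl carbons of that tert-butyl group. H8 moves from C8 to C1, so H8-C8 breaks and H8-C1 forms. C6-S3 breaks as well, and C8-C6 rises to a double bond. What leaves is the alkene, and what stays is a sulfide with a methyl group on S3.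

The ring stands directly on S3, an atom that loses a bond. The varied group stands further off, on that ring: a nitro group meta to S3 in one member, a cyano group para to S3 in the other. Three questions are open. How do the two barriers compare? How far has each bond come at the transition state? Where does each reaction end?

Energies are needed from here on, and the setting, unless another is named: electronic energy, ωB97M-V/def2-TZVP//B3LYP-D3(BJ)/def2-SVP, the gas phase, with a barrier measured from the reactant at its lowest located minimum. The calculation arrives at a barrier for the 3-nitrophenyl member of 20.3 kcal/mol in electronic energy above the reactant at its lowest located minimum at ωB97M-V/def2-TZVP//B3LYP-D3(BJ)/def2-SVP in the gas phase. Beside it stands a barrier for the 4-cyanophenyl member of 19.3 kcal/mol in electronic energy above the reactant at its lowest located minimum at ωB97M-V/def2-TZVP//B3LYP-D3(BJ)/def2-SVP in the gas phase. Put directly, the barrier in electronic energy above the reactant at its lowest located minimum at ωB97M-V/def2-TZVP//B3LYP-D3(BJ)/def2-SVP in the gas phase of the 3-nitrophenyl member lies 1.1 kcal/mol above that of the 4-cyanophenyl member.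

Now to the transition states, where charges are IAO charges and bond orders are Wiberg bond orders in the IAO basis, at B3LYP-D3(BJ)/def2-SVP. Overall, the transition state is early in both members. The change was made on the ring at S3, and the bond to look at to begin with is C6-S3. Take the 3-nitrophenyl member: at the transition state of the 3-nitrophenyl member, C6-S3 is further along than H8-C1, and C6-S3 is further along than H8-C8 at the transition state of the 3-nitrophenyl member. Turn to the 4-cyanophenyl member: C6-S3 is further along than H8-C1 at the transition state of the 4-cyanophenyl member, and C6-S3 is further along than H8-C8 at the transition state of the 4-cyanophenyl member.

Then come the two bonds to H8. In the optimised structures, at the transition state of the 3-nitrophenyl member, H8-C8 and H8-C1 are about equally far along, and at the transition state of the 4-cyanophenyl member, H8-C8 and H8-C1 are about equally far along.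

What charge does S3 carry? Here the charge on S3 at the transition state of the 3-nitrophenyl member, 0.45 e, is more negative than that at the transition state of the 4-cyanophenyl member, 0.48 e. For the remaining measures of the saddle point, the two members are about the same in the mean share of their change in bond order that the three forming and breaking bonds have made, the charge on H8, the charge on C8, the charge on C6, the charge on C1 and the synchronicity, all at the transition state.

Where does the step end? The computed result is that the reaction energy in electronic energy between the separate, relaxed molecules of the two sides at ωB97M-V/def2-TZVP//B3LYP-D3(BJ)/def2-SVP in the gas phase for the 4-cyanophenyl member, -31.2 kcal/mol, and that for the 3-nitrophenyl member, -31.0 kcal/mol, are about the same.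

One further look at the barriers, with the geometry's own method: the barrier in electronic energy above the reactant at its lowest located minimum at B3LYP-D3(BJ)/def2-SVP in the gas phase for the 4-cyanophenyl member, 9.5 kcal/mol, and that for the 3-nitrophenyl member, 9.4 kcal/mol, are about the same.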